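Every bond survives this step, and a single drawing serves for both ends: `CCCC[C@@H]1CN(S(=O)(=O)c2ccccc2)CCC12CCN(C1(C)C[CH2:1][N:6]([C:7]([c:2]3c(C)ncn[c:5]3C)=[O:3])[CH2:4]C1)CC2`. The moving part is C7-N6, which joins the carbonyl carbon C7, bearing the oxygen O3, to N6 of a piperidine ring. The motion is a rotation about the carbon-nitrogen bond of a tertiary amide. C7 also holds a pyrimidine ring through C7-C2, and the ring atoms on both sides of C2 each carry a methyl group. Beyond N6, the ring runs through C4 and C1 to a quaternary carbon bearing a methyl group and the nitrogen of a second piperidine ring, which is spiro-joined to a third carrying a butyl chain and a phenylsulfonyl group. A neural network potential, OrbMol v2, did the calculation.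

Working from the drawing alone, the forecaster first judged that the turn merely swaps the ring methylenes beside N6, whose only difference lies in the remote chiral spiro part, and it therefore expected almost isoenergetic ends. It then reasoned that the ortho methyl groups hold the pyrimidine ring nearly perpendicular to the amide plane, where the ring does not compete with the nitrogen lone pair for the carbonyl. It added that this electron-poor ring makes C7 more demanding of that donation, and it took both effects to push the barrier above that of a plain benzoyl piperidine. Crowding between the ring methylenes and the ortho methyl groups, it thought, destabilises the planar ground state a little, and the gas phase denies that state the help of a polar medium, which left it with a moderate barrier. For the saddle point, it pictured the lone pair out of conjugation and N6 pyramidalised, with the axis stretched well beyond its starting length.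

The drawing makes C4 and C1 equivalent in connectivity, but the remote stereocentre leaves them diastereotopic: the two ends are diastereomeric rotamers. C4 and C1 trade places: C4 is on the side of O3 in the starting form, C1 in the final form. The zero is the start, the scale gas-phase electronic energy. The calculation finds a climb of 20.8 kcal/mol to the saddle point. Only one starting conformer was followed. The guess for the barrier, 16.5 kcal/mol, lay 4.3 kcal/mol too low. The two minima lie 0.1 kcal/mol apart, too little to call one the lower. The guess for end minus start, 0.1 kcal/mol, lay 0.2 kcal/mol too high.

The account now moves from energies to geometry, beginning with the axis. C7-N6 reads 1.44 Å at the top of the barrier, against 1.35 Å in the starting form and 1.35 Å in the final form. The guess for the axis at the saddle point, 1.45 Å, lay 0.01 Å too long. The sum of the three bond angles at N6 is 360° in the starting form, about 330° at the top of the barrier and 360° in the final form. The bonds on the other sides of C7 come next. C7-O3 moves from 1.22 Å through 1.21 Å at the top of the barrier to 1.22 Å. C7-C2 stays at 1.50 Å throughout. The group joined through C7-C2 turns as well. The tilt about C7-C2, counted from flat, is about 85° in the starting form, about 20° at the top of the barrier and about 85° in the final form. The torsions around C7-N6 complete the picture of the path. In the starting form the dihedral angle O3-C7-N6-C1 is about 180°, at the top of the barrier 77°, in the final form about 0°. The torsion angle O3-C7-N6-C4 reads -46° at the top of the barrier, against about 0° in the starting form and about -175° in the final form. At the top of the barrier C4 and C1 straddle the carbonyl plane and lean toward O3. Only one of the two ways over the top was computed. All these figures come from a single source. The potential mimics ωB97M-V/def2-TZVPD.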